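Student: If I quote a barrier for this cycloaddition, how much does the number depend on the level that produced it?

Tutor: Begin with the bonds. The reaction is `C1CC1[C:2]([CH:4]=[CH2:8])=[CH2:1].O=[N+]([O-])[CH:9]=[CH2:3]>>O=[N+]([O-])[C@H:9]1[CH2:8][CH:4]=[C:2](C2CC2)[CH2:1][CH2:3]1`. Two bonds form: C8-C9 is a new bond, and C1-C3 is a new bond. In the diene `[CH2:8]=[CH:4][C:2](=[CH2:1])C1CC1` the bonds C8-C4 and C2-C1 each drop to a single bond, while C4-C2 between them rises to a double bond. In the nitroalkene `[CH2:3]=[CH:9][N+](=O)[O-]` the bond C9-C3 drops to a single bond. C9 carries the nitro group and C2 carries the cyclopropyl ring, and both groups stay untouched. At the saddle point the reacting atoms form a ring of six atoms, and the arrangement is exo. The product `O=[N+]([O-])[C@H]1CC=C(C2CC2)CC1` is a cyclohexene.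

The structures say what changes, and they are silent on the height of the climb. How high is the barrier, and how does the number differ when the energy is evaluated in another way? One convention comes before any energy: what follows is electronic energy at B3LYP-D3(BJ)/def2-SVP in the gas phase wherever nothing else is named, with each barrier counted from the separated molecules. The saddle point and the minima on both sides were optimised at that level, and every other level is a single point on those geometries.

At the geometry's own level the calculation finds a barrier of 6.6 kcal/mol in electronic energy above the separated molecules at B3LYP-D3(BJ)/def2-SVP in the gas phase. The product side comes with a reaction energy of -51.9 kcal/mol in electronic energy between the separate, relaxed molecules of the two sides at B3LYP-D3(BJ)/def2-SVP in the gas phase.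

Now keep the basis set and take away the correction term in the name. This yields a barrier of 14.7 kcal/mol in electronic energy above the separated molecules at B3LYP/def2-SVP//B3LYP-D3(BJ)/def2-SVP in the gas phase. As for the shift, in electronic energy in the gas phase, the change from B3LYP-D3(BJ)/def2-SVP to B3LYP/def2-SVP//B3LYP-D3(BJ)/def2-SVP raises the barrier, counted from the separated molecules, by 8.1 kcal/mol.

Next, restore the term and change the basis set only. On the same geometries the result is a barrier of 10.0 kcal/mol in electronic energy above the separated molecules at B3LYP-D3(BJ)/def2-TZVP//B3LYP-D3(BJ)/def2-SVP in the gas phase. Here in electronic energy in the gas phase, the change from B3LYP-D3(BJ)/def2-SVP to B3LYP-D3(BJ)/def2-TZVP//B3LYP-D3(BJ)/def2-SVP raises the barrier, counted from the separated molecules, by 3.4 kcal/mol. For the reaction as a whole the same level has a reaction energy of -44.2 kcal/mol in electronic energy between the separate, relaxed molecules of the two sides at B3LYP-D3(BJ)/def2-TZVP//B3LYP-D3(BJ)/def2-SVP in the gas phase.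

Two further levels keep the basis set of the geometry. For one of them, in electronic energy in the gas phase, the change from B3LYP-D3(BJ)/def2-SVP to PBE0-D3(BJ)/def2-SVP//B3LYP-D3(BJ)/def2-SVP lowers the barrier, counted from the separated molecules, by 1.7 kcal/mol. For the other, in electronic energy in the gas phase, the change from B3LYP-D3(BJ)/def2-SVP to ωB97X-D/def2-SVP//B3LYP-D3(BJ)/def2-SVP raises the barrier, counted from the separated molecules, by 4.5 kcal/mol.

What remains is the level that differs from the geometry's own in both parts of its name. It comes out with a barrier of 10.9 kcal/mol in electronic energy above the separated molecules at M06-2X/6-311+G(d,p)//B3LYP-D3(BJ)/def2-SVP in the gas phase. Against the starting value, in electronic energy in the gas phase, the change from B3LYP-D3(BJ)/def2-SVP to M06-2X/6-311+G(d,p)//B3LYP-D3(BJ)/def2-SVP raises the barrier, counted from the separated molecules, by 4.3 kcal/mol.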